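`F[Si:5](F)(F)[CH2:1]/[CH:7]=[CH:4]/c1cccnc1>>F[Si:5](F)(F)[C@@H:4](c1cccnc1)[CH:7]=[CH2:1]`

`F[Si:5](F)(F)[CH2:1]/[CH:7]=[CH:4]/C1OCCO1>>F[Si:5](F)(F)[C@@H:4](C1OCCO1)[CH:7]=[CH2:1]`

The pair shown is made of two reactions of a single class: from left to right as drawn, a 1,3-silyl shift of an allylsilane each time.

The 3-pyridyl member and the 1,3-dioxolan-2-yl member share a three-carbon chain, C1, C7 and C4, and a silicon, Si5, that carries three fluorines. On the left-hand side of each stands an allylsilane: Si5 sits on C1, the methylene end of the chain, and a double bond joins C7 and C4. On the right-hand side stands an isomer of it, with Si5 on C4 and with C7 and C1 making up a vinyl group. The right-hand side has the Si5-C4 bond, which forms, and Si5-C1 is lost. C1-C7 rises to a double bond, and C7-C4 drops to a single bond. The one group that changes is the ring on C4. In the 3-pyridyl member it is a six-membered ring with one nitrogen, bonded through a ring carbon that has one further ring carbon between it and the nitrogen. In the 1,3-dioxolan-2-yl member it is a five-membered ring with two oxygens, bonded through the ring carbon between them. On both sides of both reactions this ring stands directly on C4, one of the atoms whose bonds change, and next to C7 and, on the right-hand side, Si5 as neighbours of C4.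

Which member has the lower, that is the more negative, reaction energy is said only for differences above 1.0 kcal/mol; the same structures, those optimised at B3LYP-D3(BJ)/def2-SVP, are used at both levels; one definition serves both members: right-hand side less left-hand side, taken between the reactant and the product, each at its lowest located minimum; the reaction energies compared are electronic ones, for the gas phase.

At M06-2X/def2-TZVP, 6.3 kcal/mol is computed as the reaction energy of the 3-pyridyl member, 0.5 kcal/mol as that of the 1,3-dioxolan-2-yl member, so that the 1,3-dioxolan-2-yl member lies 5.8 kcal/mol lower.

For the reaction energy at ωB97M-V/def2-TZVP the calculation returns 5.5 kcal/mol for the 3-pyridyl member and 0.1 kcal/mol for the 1,3-dioxolan-2-yl member; the 1,3-dioxolan-2-yl member's reaction energy is the lower of the two, by 5.4 kcal/mol.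

On paper, the 1,3-dioxolan-2-yl member's reaction forwards and the 3-pyridyl member's backwards add up to an exchange, whose energy is the 1,3-dioxolan-2-yl member's reaction energy less the 3-pyridyl member's.

As the level changes, the 3-pyridyl member's reaction energy shifts by -0.8 kcal/mol, the 1,3-dioxolan-2-yl member's by -0.4 kcal/mol; the difference between the two changes by 0.4 kcal/mol, from -5.8 kcal/mol to -5.4 kcal/mol.

From 186 reactions of this class 245 pairs were formed and counted: the median shift of a reaction energy is 0.5 kcal/mol in size, the median change of a difference 0.2 kcal/mol; eight in ten differences change by 0.6 kcal/mol or less; a lower member can be named at M06-2X/def2-TZVP in 123 pairs: at ωB97M-V/def2-TZVP the same member is lower in 99, the other in none, and the call is too close in 24; this pair is part of that count.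

In the case of one more pair from this class, take the difference at ωB97M-V/def2-TZVP to be its value at M06-2X/def2-TZVP: within 0.6 kcal/mol of that value eight times out of ten; the ranking is kept in 99 of 123 ranked pairs; the 0.2 kcal/mol of a difference compares with 0.5 kcal/mol for a reaction energy on its own: at least double; what is measured is the change of level, not the error of either level.

This pair: a change of 0.4 kcal/mol in the difference, within the 0.6 kcal/mol that covers eight pairs in ten; at M06-2X/def2-TZVP as at ωB97M-V/def2-TZVP, the lower reaction energy belongs to the 1,3-dioxolan-2-yl member.

How often such an estimate holds was counted on some computed cases of the class; for further cases it may hold less often.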